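Boron with its two oxygens on one side, an aldehyde carbon with a vinyl group on the other: these are the groups beside the reacting atoms in `C1CO[B:9]([CH2:7][CH:5]=[CH2:3])O1.C=C[CH:6]=[O:1]>>C=C[C@@H:6]([CH2:3][CH:5]=[CH2:7])[O:1][B:9]1OCCO1`. As drawn, from left to right, this step is an allylboration of an aldehyde.

Take the boron partner. B9 carries two oxygens, and a two-carbon bridge ties these oxygens to each other, closing a five-membered ring. The third group on B9 is an allyl chain: C7 is the methylene bonded to boron, C5 is the inner alkene carbon with one hydrogen, and C3 is the terminal methylene of the C3-C5 double bond. The other partner is acrolein. Its aldehyde carbon C6 carries one hydrogen, the doubly bonded oxygen O1 and a vinyl group, and that vinyl group is drawn unchanged on both sides of the arrow.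

Two bonds form and one breaks. C3-C6 forms, joining the terminal methylene of the allyl chain to the aldehyde carbon. B9-O1 forms, joining boron to the aldehyde oxygen. C7-B9 breaks, and the allyl chain leaves boron. C5-C7 rises to a double bond and C3-C5 drops to a single bond, moving the alkene one position along the chain. O1-C6 drops to a single bond.

In the product, drawn as one stereoisomer, C6 bears hydrogen, the vinyl group, O1 and the allyl chain through C3, whose alkene now ends at C7. B9 keeps its five-membered ring and now bears three oxygens. At the saddle point of this step, O1, C6, C3, C5, C7 and B9 form a ring of six atoms in a chair shape.

Counted from the complex of the two partners: electronic energies, gas phase, geometries from B3LYP-D3(BJ)/def2-SVP throughout. At B3LYP-D3(BJ)/def2-SVP the saddle point lies 0.9 kcal/mol below the separated molecules and above the complex to which they first bind, 9.3 kcal/mol below them: the barriers here count from that complex. One caution: in a basis of this size each partner borrows the other's basis functions once the two are close, which lowers the complex and the transition state by a few kcal/mol against the separated molecules (basis-set superposition). This step's barrier reads 8.4 kcal/mol at B3LYP-D3(BJ)/def2-SVP and 12.1 kcal/mol at ωB97M-V/def2-TZVP, a move by +3.7 kcal/mol. Over 112 steps of the class, computed alike, that change has a median of +3.5 kcal/mol; its middle eight tenths run from +2.6 kcal/mol to +4.8 kcal/mol: this step lies inside that span. A next step of this class computed alike: its barrier at B3LYP-D3(BJ)/def2-SVP plus the class's median, give or take 1.3 kcal/mol, is what to expect at ωB97M-V/def2-TZVP: it held in eight of ten or more of these steps. For this step the sum is 11.9 kcal/mol and the barrier at ωB97M-V/def2-TZVP 12.1 kcal/mol: 0.2 kcal/mol apart, within the allowance; taken as it is, the barrier at B3LYP-D3(BJ)/def2-SVP misses that at ωB97M-V/def2-TZVP by 3.7 kcal/mol; this step is one of the 112 steps counted.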